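`C[C:2]1(C)[O:4][CH:3]=[C:6]1c1ccccn1>>C[C:2](C)=[C:6](c1ccccn1)[CH:3]=[O:4]` is the 2-pyridyl member and `CCC(=O)[C:6]1=[CH:3][O:4][C:2]1(C)C>>CCC(=O)[C:6]([CH:3]=[O:4])=[C:2](C)C` is the propanoyl member. The two reactions shown share their class: either one, taken from left to right as drawn, is a four-electron ring opening of a 2H-oxete.

The two structures differ in one group, the substituent on C6: a 2-pyridyl ring in the 2-pyridyl member and a propanoyl group in the propanoyl member. The left-hand side of each reaction is a four-membered ring holding one oxygen and three carbons. Its atoms are O4, C3, C6 and C2, in that order round the ring, with a double bond between C3 and C6 and two methyl groups on C2. The right-hand side of each reaction has no such ring: C3 is an aldehyde carbon with O4 as its carbonyl oxygen, and C2 is joined to C6 by a double bond. The bond O4-C2 breaks. O4-C3 rises to a double bond, C6-C2 rises to a double bond, and C3-C6 drops to a single bond. On both sides the group is bonded directly to C6, an atom whose bonds change, and C6 is flanked by C2 and C3. The atom of the group bonded to C6 is a pyridine ring carbon next to the ring nitrogen in the 2-pyridyl member and the ketone carbonyl carbon in the propanoyl member.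

Both reaction energies are defined alike: the difference between the reactant and the product, each at its lowest located minimum, with the left-hand side subtracted; the reaction energies compared are electronic ones, from the single level B3LYP-D3(BJ)/def2-SVP; reactants and products keep their gas-phase structures, and the solvent model is applied to these in a single-point calculation; a difference of 1.0 kcal/mol or less is too close to call; above that, the lower reaction energy is the more negative or less positive one. The 2-pyridyl member has a reaction energy of -17.0 kcal/mol in the gas phase, the propanoyl member one of -16.0 kcal/mol, 1.0 kcal/mol from each other: no lower member is named. Taken in a conductor-like polarizable continuum model of toluene, the reaction energy is -18.0 kcal/mol in the 2-pyridyl member's case and -16.5 kcal/mol in the propanoyl member's; the two differ by 1.5 kcal/mol, with the 2-pyridyl member the lower. The difference, the propanoyl member's reaction energy less the 2-pyridyl member's, is what a formal exchange would cost or give: the propanoyl member's reaction forwards together with the 2-pyridyl member's backwards. The step from the gas phase to the conductor-like model of toluene changes the reaction energy of the 2-pyridyl member by -1.0 kcal/mol and that of the propanoyl member by -0.5 kcal/mol; that takes the difference from +1.0 kcal/mol to +1.5 kcal/mol: a change of 0.5 kcal/mol. For 368 counted pairs from 264 reactions of the class, the median sizes are 0.5 kcal/mol for the shift of a reaction energy and 0.3 kcal/mol for the change of a difference; in eight pairs out of ten the change stays at 0.6 kcal/mol or less; ranking is possible in the gas phase for 303 pairs: in the conductor-like model of toluene the ranking comes out the same in 295, opposite in none, too close to call in 8; this pair is one of the pairs counted for the class. Given a further pair from this class, take the difference in the conductor-like model of toluene to be its value in the gas phase: within 0.6 kcal/mol of that value eight times out of ten; the ranking is kept in 295 of 303 ranked pairs; one reaction energy alone shifts by 0.5 kcal/mol in the median, more than the 0.3 kcal/mol of a difference but short of double; agreement between the two settings is counted; the accuracy of the continuum model is a separate matter. For this pair the rule is off by 0.5 kcal/mol, a miss within the 0.6 kcal/mol that covers eight pairs in ten; no ranking can be given in the gas phase; in the conductor-like model of toluene the 2-pyridyl member is the lower.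

How often such an estimate holds was counted on some computed cases of the class; for further cases it may hold less often.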